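`C[N:5](N)[CH2:3][C:7](N)=[C:8]=[NH:2]`

Two bonds carry this step: N5-C8 forms and N5-C3 breaks. In the reactant `C[N:5](N)[CH2:3][C:7](N)=[C:8]=[NH:2]` the nitrogen N5, which bears a methyl group and an amino group, is attached to the methylene carbon C3. C3 is attached to C7, and C7 is joined to C8, the middle atom of the cumulated unit that ends in N2. In the product `[H]/[N:2]=[C:8](/[C:7](N)=[CH2:3])[N:5](C)N` the same nitrogen is attached to C8.

What does that shift of N5 do to the carbon chain? As drawn, C7-C3 rises to a double bond, and C8-C7 drops to a single bond. C3 ends as a terminal methylene carbon, and C7 keeps its amino group throughout.

Which atoms have to come together at the saddle point? N5 leaves C3 and arrives at C8, and C7 links these two carbons. At the transition state the atoms N5, C3, C7 and C8 make up a ring of four. N2 is outside that ring, and so is the bond C8-N2.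

Where do the geometries come from? The saddle point and the minima on both sides of it were optimised at B3LYP-D3(BJ)/def2-SVP in the gas phase. Every other level named below is a single point on those structures. As a convention for what comes next, unless something else is named, an energy here is an electronic energy at B3LYP-D3(BJ)/def2-SVP in the gas phase, and a barrier is counted from the minimum at the reactant end of the path.

How much does the height of this saddle point depend on the level at which the energy is evaluated? Two other levels are at hand, and each is set against the level of the geometries.

What does leaving out the D3(BJ) term from the name of the level do? On these structures, going from B3LYP-D3(BJ)/def2-SVP to B3LYP/def2-SVP//B3LYP-D3(BJ)/def2-SVP, in electronic energy in the gas phase, raises the barrier, counted from the minimum at the reactant end of the path, by 1.3 kcal/mol.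

And what of the third level, which differs in both parts of its name? Here going from B3LYP-D3(BJ)/def2-SVP to ωB97M-V/def2-TZVP//B3LYP-D3(BJ)/def2-SVP, in electronic energy in the gas phase, raises the barrier, counted from the minimum at the reactant end of the path, by 2.5 kcal/mol.

How high, then, is the barrier itself at each of the three levels? Taken in the same order, with the saddle point and the minima on both sides kept as optimised at B3LYP-D3(BJ)/def2-SVP, the barrier in electronic energy above the minimum at the reactant end of the path in the gas phase comes to 41.2 kcal/mol at B3LYP-D3(BJ)/def2-SVP, 42.5 kcal/mol at B3LYP/def2-SVP and 43.7 kcal/mol at ωB97M-V/def2-TZVP.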